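`C[Si:9](C)(C)[N:1]1CC[C@@H](C(F)(F)F)[C:2]1=[O:4]`

Exam question: follow the reaction below from the reactant end of its path to the product end, and state where the transition state lies and how high the barrier is.

Answer: Si9-O4 has to form and Si9-N1 has to break. The reaction as drawn is `C[Si:9](C)(C)[N:1]1CC[C@@H](C(F)(F)F)[C:2]1=[O:4]>>C[Si:9](C)(C)[O:4][C:2]1=[N:1]CC[C@H]1C(F)(F)F`. As drawn, from left to right, this step is a 1,3-shift of a silyl group from nitrogen to oxygen.

The reactant `C[Si:9](C)(C)[N:1]1CC[C@@H](C(F)(F)F)[C:2]1=[O:4]` is a five-membered ring made of N1, C2, the carbon that bears the trifluoromethyl group and two methylene carbons. N1 carries the trimethylsilyl group through Si9, and C2 carries O4 as a carbonyl oxygen. The carbon bearing the trifluoromethyl group is a stereocentre and a direct neighbour of C2. In the product `C[Si:9](C)(C)[O:4][C:2]1=[N:1]CC[C@H]1C(F)(F)F`, Si9 is bonded to O4, N1-C2 rises to a double bond and C2-O4 drops to a single bond. Neither Si9-O4 nor Si9-N1 is a ring bond, and the ring keeps its five atoms. N1 and O4 are both joined to C2, so Si9 moves between two atoms that share one neighbour. Si9 holds four bonds on either side as drawn: three to methyl carbons and one to N1 or O4. The trifluoromethyl group stays on its ring carbon.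

What the structures leave open is how the energy and the bonds at Si9 run along the path. Unless something else is named, an energy here is an electronic energy at B3LYP-D3(BJ)/def2-SVP in the gas phase, and a barrier is counted from the minimum at the reactant end of the path. By bond order is meant the Wiberg bond order in the IAO basis, by charge the IAO charge.

The atoms to watch on the climb are Si9, O4 and N1. At 25% of the stretch of the path in which the bonds change the electronic energy at B3LYP-D3(BJ)/def2-SVP in the gas phase is 23.6 kcal/mol above the minimum at the reactant end of the path, with Si9-O4 at 2.32 Å (bond order 0.18), Si9-N1 at 1.96 Å (0.60).

Where does the transition state lie? The transition state lies at 45% of the stretch of the path in which the bonds change.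

How far have the bond changes come there on average? Judged by how far the bond changes have come at the transition state, 49% on average (under 40% early, over 60% late), the transition state is central; the per cent of the stretch says where it lies on the way, which is another measure.

How high is the transition state? The calculation finds a barrier of 28.3 kcal/mol in electronic energy above the minimum at the reactant end of the path at B3LYP-D3(BJ)/def2-SVP in the gas phase, beside a barrier of 25.1 kcal/mol in electronic energy above the minimum at the reactant end of the path at ωB97M-V/def2-TZVP//B3LYP-D3(BJ)/def2-SVP in the gas phase. Along the path the bonds change in one stage.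

Where do Si9-O4 and Si9-N1 stand beyond the transition state? At 99% of the stretch of the path in which the bonds change the electronic energy at B3LYP-D3(BJ)/def2-SVP in the gas phase is 13.0 kcal/mol above the minimum at the reactant end of the path, with Si9-O4 at 1.77 Å (bond order 0.65), Si9-N1 at 2.70 Å (0.06).

At 99% of that stretch the path is not yet at its end: the energy there lies 6.3 kcal/mol above the minimum at the product end of the path. The step has a reaction energy in electronic energy between the minima at the two ends of the path at B3LYP-D3(BJ)/def2-SVP in the gas phase that comes to 6.7 kcal/mol.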